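`C[Si](C)(C)C[C:2]1=[CH:3][C@H:1](C)[O:4]1`

Two substituted carbons are bonded to the ring oxygen O4 in `C[Si](C)(C)C[C:2]1=[CH:3][C@H:1](C)[O:4]1>>C[Si](C)(C)C[C:2](/[CH:3]=[CH:1]/C)=[O:4]`: C1 carries a methyl group and one hydrogen, and C2 carries a trimethylsilylmethyl group, a methylene carbon linking C2 to a silicon that bears three methyl groups. The step drawn here, read from left to right, is a four-electron ring opening of a 2H-oxete. The reactant, `C[C@H:1]1[CH:3]=[C:2](C[Si](C)(C)C)[O:4]1`, is a four-membered ring of one oxygen and three carbons. Around this ring, O4 is joined to C1 by a single bond, C1 to C3 by a single bond, C3 to C2 by a double bond, and C2 to O4 by a single bond. C3 bears one hydrogen and no other substituent, and C2 bears no hydrogen. C1 is the stereocentre of the reactant as drawn. The silicon is bonded to no reacting atom, since the methylene carbon lies between it and C2. No formal charge stands on any atom of either structure, and reactant and product are isomers. Four bonds change in this step, all among the four ring atoms. O4-C1 breaks, and the ring opens. O4-C2 rises to a double bond. C3-C1 rises to a double bond. C2-C3 drops to a single bond. The product, `C/[CH:1]=[CH:3]/[C:2](=[O:4])C[Si](C)(C)C`, is an open-chain ketone: C2 is now a carbonyl carbon that holds the trimethylsilylmethyl group, C1 is now an alkene carbon and a stereocentre no longer, and its methyl group stands trans to C2 across the new double bond. In this class one molecule passes through the saddle point; level, geometries and harmonic frequencies: B3LYP-D3(BJ)/def2-SVP, gas phase; both barriers count from the reactant at its lowest located minimum. Vibrations keep half a quantum each even at absolute zero: the zero-point energy; its change on the way to the saddle point goes into the barrier. This reaction's barrier: 22.3 kcal/mol in electronic energy, 20.5 kcal/mol with zero-point energy; the correction is -1.8 kcal/mol. In the 212 reactions counted for this class the median correction is -1.8 kcal/mol, four in five from -2.0 kcal/mol to -1.3 kcal/mol. What to try on a further reaction of the class: take off 1.8 kcal/mol, allow a margin of 0.5 kcal/mol; at least four cases in five stayed inside that. Here: 20.5 kcal/mol with the median correction, 20.5 kcal/mol by the calculation: 0.0 kcal/mol apart, inside the margin.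

How often such an estimate holds was counted on some computed cases of the class; for further cases it may hold less often.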